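`Cn1cnc(-c2c(C)cc(c(N(C[CH:7]=[CH2:5])C(=O)c3ccc(OCc4ccccn4)cc3)[c:3]2)C)c1`

On the benzene ring of the reactant, the radical carbon C3 stands between a ring carbon bearing an amide nitrogen and a ring carbon bearing a methylimidazolyl group: `Cn1cnc(-c2c(C)cc(c(N(C[CH:7]=[CH2:5])C(=O)c3ccc(OCc4ccccn4)cc3)[c:3]2)C)c1>>C(c1ncccc1)Oc1ccc(C(=O)N2c3c(C)cc(c(-c4ncn(C)c4)[c:3]3[CH2:5][CH:7]C2)C)cc1`. The amide nitrogen carries two further groups. One is a benzoyl group with a pyridylmethoxy substituent at its para position. The other is an allyl group, in which the internal carbon C7 is doubly bonded to the terminal methylene carbon C5. In kind, the step is a closure of a six-membered ring by an aryl radical on an allyl group. The new bond C5-C3 forms, and C5-C7 falls to a single bond. The product holds a new six-membered ring, fused to the benzene ring and containing the amide nitrogen. Its unpaired electron lies on C7. Three questions are open. How far apart are C5 and C3 in the transition structure? How much has the double bond changed there? What energy does the ring closure cost and release? The double bond of the allyl group shows C5-C7 measuring 1.32 Å at the path's reactant end. The forming bond appears with C5-C3 of length 2.35 Å at the saddle point, beside a C5-C7 separation of 1.34 Å at the saddle. Both bonds are single in the drawn product, with C5-C3 measuring 1.51 Å at the path's end and C5-C7 measuring 1.49 Å at the path's product end. Turning to the energies, barriers start from the minimum on the reactant side, in gas-phase electronic energy. Both geometries and energies stem from OrbMol v2, which is a neural network potential. How high is the climb to the transition state? The calculation gives a barrier of 4.5 kcal/mol. Where does the step finish? The ring closure comes out with a reaction energy of -38.1 kcal/mol from start to end of the path. The path began from one initial conformer. The potential approximates ωB97M-V with def2-TZVPD.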